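`N[C:9](=[O:1])[CH:5]=[C:8](O)O`

C9 carries an amino group and a doubly bonded oxygen, O1; C8 carries two hydroxyl groups; C5, between the two, carries one hydrogen. The reaction as drawn is `N[C:9](=[O:1])[CH:5]=[C:8](O)O>>N[C:9]1=[CH:5][C:8](O)(O)[O:1]1`. The bonds that change in this step: a carbon-oxygen bond forms, a carbon-carbon single bond becomes a double bond, a carbon-carbon double bond becomes a single bond and a carbon-oxygen double bond becomes a single bond; the members of its class, steps that start from one molecule, drawn from a public data set and recomputed here, share this pattern. In the steps of one class the same bonds change and the same ones share an atom; the members have at most 9 non-hydrogen atoms.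

What is the reactant? It is an open chain of three carbons: an amide group at C9, joined by a single bond to C5, and a carbon-carbon double bond from C5 to C8, whose end bears both hydroxyl groups. It has no ring and no formal charge.

Which bonds change between the labelled atoms? The new bond is C8-O1, between the amide oxygen and the carbon with the two hydroxyl groups. C8-C5 drops to a single bond. C9-C5 rises to a double bond. C9-O1 drops to a single bond.

What is new in the product? It has a four-membered ring of one oxygen and three carbons, with one carbon-carbon double bond inside the ring. The ring oxygen, O1, now bridges C9, which bears the amino group, and C8, which bears both hydroxyl groups.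

The geometries come from B3LYP-D3(BJ)/def2-SVP; the barriers, electronic energies in the gas phase, count from the minimum at the reactant end of the path.

This step's barrier is 57.4 kcal/mol at B3LYP/def2-SVP and 57.6 kcal/mol at B3LYP-D3(BJ)/def2-SVP: it moves by +0.2 kcal/mol. For that change the class's median is +0.3 kcal/mol over 123 steps computed alike; eight of ten lie between -0.2 kcal/mol and +0.7 kcal/mol; this step lies inside that span. In the median the class hardly moves, by +0.3 kcal/mol: what matters is the allowance; the barrier at B3LYP-D3(BJ)/def2-SVP of a next step computed alike is estimated by its barrier at B3LYP/def2-SVP with the class's median added, give or take 0.5 kcal/mol: it held in eight of ten or more of these steps. This step's own barriers, 57.4 kcal/mol at B3LYP/def2-SVP and 57.6 kcal/mol at B3LYP-D3(BJ)/def2-SVP, differ by 0.2 kcal/mol; the sum with the median, 57.7 kcal/mol, is 0.1 kcal/mol off, within the allowance. The 123 steps counted include this step.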